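Straight from the drawing: `[BH3-:4][NH3+:8]` has a boron, B4, with a formal minus charge, joined to a nitrogen, N8, with a formal plus charge, and each of the two carries three hydrogens; H4 is one of those on B4 and H8 one of those on N8. In `[CH2:2]=[N:7]C1CC1`, N7 carries a cyclopropyl group, a three-membered carbon ring, and is double-bonded to C2, a methylene end with two hydrogens. The step as drawn: `[BH3-:4][NH3+:8].C1CC1[N:7]=[CH2:2]>>[BH2:4][NH2:8].C1CC1[NH:7][CH3:2]`. As drawn, from left to right, this step is a transfer of two hydrogens from an amine borane to an imine. H8-N8 breaks and H8-N7 forms; B4-H4 breaks and H4-C2 forms. C2-N7 drops to a single bond. New in the products: N7 bears a hydrogen and C2 is a methyl group, while B4 and N8 each bear two hydrogens and no formal charge. Gas phase, electronic energies, barriers from the separated molecules; the geometries come from B3LYP-D3(BJ)/def2-SVP. Between M06-2X/def2-TZVP and ωB97M-V/def2-TZVP this step's barrier moves by +1.7 kcal/mol: from 11.5 kcal/mol to 13.2 kcal/mol. For that change the class's median is +1.6 kcal/mol over 73 steps computed alike; eight of ten lie between +1.0 kcal/mol and +2.2 kcal/mol; this step lies inside that span. The rule to carry over to a next step of this class computed alike: barrier at M06-2X/def2-TZVP plus the class's median gives the barrier at ωB97M-V/def2-TZVP, within 0.6 kcal/mol for eight of ten or more of the steps counted. This step's own barriers, 11.5 kcal/mol at M06-2X/def2-TZVP and 13.2 kcal/mol at ωB97M-V/def2-TZVP, differ by 1.7 kcal/mol; the sum with the median, 13.1 kcal/mol, is 0.1 kcal/mol off, within the allowance. This step does not belong to the 73 steps counted.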